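Question: how high is the barrier, and what does the transition state look like, when `[CH3:2][C:5]1(C(N)=O)O[CH:4]1O` and `[CH2:1]=[CH2:3]` combine to give `C=C(OC(O)CC)C(N)=O`?

The forecaster thought at once of a hydrogen transfer of the ene type. It reasoned that the carbon-carbon bond of the three-membered ring would play the part that a double bond usually plays in such a transfer. The barrier was expected to be set by three things. The forecaster judged that the two-carbon alkene would be an unactivated acceptor of the hydrogen. It reasoned that the methyl hydrogen would be unactivated as well. It argued further that breaking a single bond of a ring should demand more distortion than opening a double bond. Some relief was expected from the amide group, which should stabilise the developing double bond, and from the two oxygen atoms on the neighbouring ring carbon, which should stabilise positive character there. The forecaster expected the step to release energy and yet to need considerable reorganisation. From that balance the forecaster concluded that the transition state would be central. The hydrogen should then sit roughly midway between its two carbons, and the ring bond should be clearly stretched beyond an ordinary single bond.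

Now the structures as drawn. To fix the names, partner A is `[CH3:2][C:5]1(C(N)=O)O[CH:4]1O`, which bears C2, C4, C5 and H2, and partner B is `[CH2:1]=[CH2:3]`, which bears C1 and C3. In partner A, C5 carries the methyl carbon C2 and the amide group, and it shares a three-membered ring with C4 and an oxygen; C4 carries a hydroxyl group. Going to the product, C1-H2 forms and C4-C3 forms, while C2-H2 breaks and C4-C5 breaks. C5-C2 rises to a double bond and C3-C1 drops to a single bond. The ring oxygen stays bonded to both C4 and C5, so the product is an open chain. At the saddle point the reacting atoms form a ring of six atoms.

The transferred hydrogen comes up for inspection next. On the side it leaves, the optimised structures have C2-H2 at 1.10 Å at the reactant end of the path and C2-H2 at 1.41 Å at the transition state. On the side it approaches, the saddle point shows C1-H2 at 1.34 Å. The forecast of 1.45 Å for C1-H2 came out 0.11 Å too long, which counts as a hit.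

The ring bond is the second length in question. The calculation puts C4-C5 at 1.47 Å at the reactant end of the path and C4-C5 at 1.83 Å at the transition state. For this bond, the forecast of 2.05 Å for C4-C5 came out 0.22 Å too long. The remaining new bond appears with C4-C3 at 2.17 Å.

How far has each bond come? A convention is needed here: by bond order is meant the Wiberg bond order in the IAO basis, by charge the IAO charge, at B3LYP-D3(BJ)/def2-SVP. For the hydrogen, C1-H2 stands at 51% of its change in bond order at the transition state, and C2-H2 stands at 55% of its change in bond order. For the carbon skeleton, C4-C5 stands at 52% of its change in bond order, and C4-C3 stands at 42% of its change in bond order. On average the four forming and breaking bonds stand at 50% of their change in bond order. Regarding the position of the saddle point along the path, the blind forecast that the transition state would be central holds: the transition state is central.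

What remains is the energy, and its convention is this: barriers are counted from the complex of the two partners; unless something else is named they are given in electronic energy, in the gas phase, at ωB97M-V/def2-TZVP//B3LYP-D3(BJ)/def2-SVP. The two ends of the path are separated by a reaction energy of -23.5 kcal/mol in electronic energy between the minima at the two ends of the path at ωB97M-V/def2-TZVP//B3LYP-D3(BJ)/def2-SVP in the gas phase. The climb to the six-atom ring is found as a barrier in electronic energy above the complex of the two partners at ωB97M-V/def2-TZVP//B3LYP-D3(BJ)/def2-SVP in the gas phase that comes to 68.1 kcal/mol. On the height, the blind forecast of 41.0 kcal/mol for the barrier in electronic energy above the complex of the two partners at ωB97M-V/def2-TZVP//B3LYP-D3(BJ)/def2-SVP in the gas phase came out 27.1 kcal/mol too low.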